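On the alkene `[CH2:6]=[CH:3]C(N)=O`, C3 carries the amide group and C6 is a bare methylene end. On the peracid `[O:4]=[C:1]([O:7][OH:2])c1c(F)c(F)c(F)c(F)c1F`, C1 carries the pentafluorophenyl ring and the carbonyl oxygen O4, and it is also joined to O7, then O2, with H2 at the tip of that chain. The reaction as drawn is `NC(=O)[CH:3]=[CH2:6].Fc1c(F)c(F)c([C:1](=[O:4])[O:7][OH:2])c(F)c1F>>NC(=O)[C@H:3]1[CH2:6][O:2]1.Fc1c(F)c(F)c([C:1]([OH:4])=[O:7])c(F)c1F`.

The step drawn here, read from left to right, is an epoxidation of an alkene by a peracid (the Prilezhaev reaction).

Reading the two sides against each other, C6-O2 and C3-O2 form and H2-O4 forms, while O2-H2 and O2-O7 break. C6-C3 drops to a single bond. In the acid, O7-C1 rises to a double bond and C1-O4 drops to a single bond.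

The forecaster reasoned that the amide on C3 would pull electron density out of the double bond and make the barrier higher. The forecaster argued that the pentafluorophenyl ring would make O2 more electrophilic and partly make up for that. The forecaster judged that the barrier should come from a balance of those two effects. The forecaster expected O2-O7 to change before C3-O2, since it pictured the peroxide bond as stretched while the bond to C3 was still long. The forecaster thought that the transition state would be central, since the proton transfer and the full carbon-oxygen bonding should finish afterward. The forecaster expected a single stage with no intermediate.

Now to the calculation. For the bonds, by bond order is meant the Wiberg bond order in the IAO basis. For the energies, unless something else is named, an energy here is an electronic energy at B3LYP-D3(BJ)/def2-SVP in the gas phase, and a barrier is counted from the complex of the two partners.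

Start with O2 and its neighbours: at 2% of the stretch of the path in which the bonds change the electronic energy at B3LYP-D3(BJ)/def2-SVP in the gas phase is 12.9 kcal/mol above the complex of the two partners, with C6-O2 at 2.36 Å (bond order 0.06), C3-O2 at 2.53 Å (0.05), H2-O4 at 1.75 Å (0.10), O2-H2 at 0.99 Å (0.74), O2-O7 at 1.48 Å (0.90).

Where does the transition state lie? The transition state lies at 40% of the stretch of the path in which the bonds change.

How far have the bonds come there? The blind forecast that the transition state would be central does not hold: judged by how far the bond changes have come at the transition state, 27% on average (under 40% early, over 60% late), the transition state is early; the per cent of the stretch says where it lies on the way, which is another measure.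

How high is that point? The calculation gives a barrier of 29.7 kcal/mol in electronic energy above the complex of the two partners at ωB97M-V/def2-TZVP//B3LYP-D3(BJ)/def2-SVP in the gas phase. Next to it stands a barrier of 21.7 kcal/mol in electronic energy above the complex of the two partners at B3LYP-D3(BJ)/def2-SVP in the gas phase. The blind forecast of 16.0 kcal/mol for the barrier in electronic energy above the complex of the two partners at B3LYP-D3(BJ)/def2-SVP in the gas phase lies 5.7 kcal/mol under the calculated value.

The peroxide bond against C3-O2: the blind forecast that O2-O7 would change before C3-O2 along the path stays open: the calculation does not settle it.

Do the bonds change together or one after the other? The forecast that the path would run in one stage holds: along the path the bonds change in one stage. Among the bonds that break, along the path O2-O7 changes before O2-H2. For the hydrogen, along the path H2-O4 and O2-H2 change together.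

Now look at H2 and O2 again: at 99% of the stretch of the path in which the bonds change the electronic energy at B3LYP-D3(BJ)/def2-SVP in the gas phase is 23.5 kcal/mol below the complex of the two partners, with C6-O2 at 1.47 Å (bond order 0.92), C3-O2 at 1.73 Å (0.79), H2-O4 at 1.01 Å (0.68), O2-H2 at 1.58 Å (0.17), O2-O7 at 2.29 Å (0.03). At 99% of that stretch the path is not yet at its end: the energy there lies 32.2 kcal/mol above the minimum at the product end of the path. The calculation gives a reaction energy of -55.7 kcal/mol in electronic energy between the minima at the two ends of the path at B3LYP-D3(BJ)/def2-SVP in the gas phase.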